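Notes to self on `C/[CH:8]=[CH:5]/[CH:3]=[CH:7]/Cl.Clc1ccccc1[CH:1]=[O:2]>>C[C@H:8]1[CH:5]=[CH:3][C@@H:7](Cl)[C@H:1](c2ccccc2Cl)[O:2]1`. C7-C1 and C8-O2 have to form, and nothing in the drawing breaks outright. C1-O2 drops to a single bond, C7-C3 drops to a single bond, C5-C8 drops to a single bond, and C3-C5 rises to a double bond. Reading the labels: C7 carries the chlorine, C8 the methyl group, and C1 the chlorinated aryl ring. So O2, C1, C7, C3, C5 and C8 close into a six-membered ring in the product. The step drawn here, read from left to right, is a hetero-Diels-Alder reaction of a diene with a heterodienophile.

The saddle point is exo, and there the reacting atoms form a ring of six atoms. It and the minima on both sides were optimised at B3LYP-D3(BJ)/def2-SVP, the geometry's own level; each other level below is a single point on those geometries. Open questions: how high is the barrier at the geometry's own level, and how far does the number differ at the other levels? What about the reaction energy?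

What follows is electronic energy at B3LYP-D3(BJ)/def2-SVP in the gas phase, with each barrier counted from the separated molecules, wherever nothing else is named. For this step the calculation arrives at a barrier that comes to 18.6 kcal/mol in electronic energy above the separated molecules at B3LYP-D3(BJ)/def2-SVP in the gas phase. The balance of the whole step is a -22.7 kcal/mol reaction energy in electronic energy between the separate, relaxed molecules of the two sides at B3LYP-D3(BJ)/def2-SVP in the gas phase.

Basis sets come next, one after another, with the functional kept. The first single point brings a barrier that comes to 19.1 kcal/mol in electronic energy above the separated molecules at B3LYP-D3(BJ)/6-31G(d)//B3LYP-D3(BJ)/def2-SVP in the gas phase, alongside a -22.3 kcal/mol reaction energy in electronic energy between the separate, relaxed molecules of the two sides at B3LYP-D3(BJ)/6-31G(d)//B3LYP-D3(BJ)/def2-SVP in the gas phase. In electronic energy in the gas phase, the change from B3LYP-D3(BJ)/def2-SVP to B3LYP-D3(BJ)/6-31G(d)//B3LYP-D3(BJ)/def2-SVP moves the barrier, counted from the separated molecules, by 0.5 kcal/mol: the two values count as about the same. The second basis set brings a barrier that comes to 22.8 kcal/mol in electronic energy above the separated molecules at B3LYP-D3(BJ)/def2-TZVP//B3LYP-D3(BJ)/def2-SVP in the gas phase, alongside a -16.4 kcal/mol reaction energy in electronic energy between the separate, relaxed molecules of the two sides at B3LYP-D3(BJ)/def2-TZVP//B3LYP-D3(BJ)/def2-SVP in the gas phase. In electronic energy in the gas phase, the change from B3LYP-D3(BJ)/def2-SVP to B3LYP-D3(BJ)/def2-TZVP//B3LYP-D3(BJ)/def2-SVP raises the barrier, counted from the separated molecules, by 4.2 kcal/mol.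

Now other functionals. Keeping the basis set of the geometry's own level, the calculation reaches a barrier that comes to 17.0 kcal/mol in electronic energy above the separated molecules at PBE0-D3(BJ)/def2-SVP//B3LYP-D3(BJ)/def2-SVP in the gas phase, and beside it a -30.2 kcal/mol reaction energy in electronic energy between the separate, relaxed molecules of the two sides at PBE0-D3(BJ)/def2-SVP//B3LYP-D3(BJ)/def2-SVP in the gas phase. In electronic energy in the gas phase, the change from B3LYP-D3(BJ)/def2-SVP to PBE0-D3(BJ)/def2-SVP//B3LYP-D3(BJ)/def2-SVP lowers the barrier, counted from the separated molecules, by 1.6 kcal/mol. Two levels remain, each with a further functional on the basis set of the second single point. One of them yields a barrier that comes to 24.5 kcal/mol in electronic energy above the separated molecules at M06-2X/def2-TZVP//B3LYP-D3(BJ)/def2-SVP in the gas phase, and with it a -24.4 kcal/mol reaction energy in electronic energy between the separate, relaxed molecules of the two sides at M06-2X/def2-TZVP//B3LYP-D3(BJ)/def2-SVP in the gas phase. In electronic energy in the gas phase, the change from B3LYP-D3(BJ)/def2-SVP to M06-2X/def2-TZVP//B3LYP-D3(BJ)/def2-SVP raises the barrier, counted from the separated molecules, by 5.9 kcal/mol. The last one yields a barrier that comes to 27.3 kcal/mol in electronic energy above the separated molecules at ωB97X-D/def2-TZVP//B3LYP-D3(BJ)/def2-SVP in the gas phase, and with it a -22.0 kcal/mol reaction energy in electronic energy between the separate, relaxed molecules of the two sides at ωB97X-D/def2-TZVP//B3LYP-D3(BJ)/def2-SVP in the gas phase. In electronic energy in the gas phase, the change from B3LYP-D3(BJ)/def2-SVP to ωB97X-D/def2-TZVP//B3LYP-D3(BJ)/def2-SVP raises the barrier, counted from the separated molecules, by 8.7 kcal/mol.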